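`c1cccc2c3C(c4c[n:3]c5ccccc5c4C(c3n(c21)C(C)C)=O)=O.C([CH2:4][Cl:5])(NC)=O`

Two bonds are in play, N3-C4 and C4-Cl5, in the step drawn as `c1cccc2c3C(c4c[n:3]c5ccccc5c4C(c3n(c21)C(C)C)=O)=O.C([CH2:4][Cl:5])(NC)=O>>c12ccccc2c2c(C(=O)c3c(C2=O)c[n+:3](c2ccccc23)[CH2:4]C(=O)NC)n1C(C)C.[Cl-:5]`. N3-C4 has to form and C4-Cl5 has to break. The change drawn is a substitution of halide by the ring nitrogen of a pyridine-type ring. C4 is common to both bonds: it holds Cl5 in the reactant and N3 in the product. N3 is a ring nitrogen of the substrate. In the reactant it bears no substituent, and its two ring neighbours are a carbon carrying one hydrogen and a carbon of a fused benzene ring. C4 is the methylene carbon of the chloroacetamide, joined to Cl5 and to the amide carbonyl carbon, and it keeps that carbonyl carbon and its two hydrogens in the product. Elsewhere the substrate holds two ring ketone groups and an isopropyl group on its second ring nitrogen. Both reactants are neutral as drawn, whereas the product side holds a cation with a formal positive charge on N3, beside a chloride anion.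

How long are the two bonds at the saddle point, how far has each changed there, and how high does the barrier lie? The chloroacetamide has C4-Cl5 measuring 1.79 Å in the path's first minimum. The saddle point shows 1.92 Å for N3-C4 and 2.37 Å for C4-Cl5 at the saddle. The product cation has N3-C4 measuring 1.48 Å at the path's product end. How far has each bond changed? Here GFN2-xTB supplied charges and Wiberg bond orders. The saddle point carries an N3-C4 bond order of 0.45 in the transition structure and a C4-Cl5 bond order of 0.41. Which partner supplies the electrons for the new bond? In the calculation, the substrate has given up charge at the transition state, and the chloroacetamide has taken up charge at the transition state.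

What remains is the height of this saddle point. A neural network potential named OrbMol v2 provided both geometries and energies. Here, numbers mean gas-phase electronic energy, counted from the complex of both partners, where nothing else is named. The step comes out with a barrier of 35.1 kcal/mol. The path started from a single starting conformer. The potential mimics ωB97M-V in def2-TZVPD.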